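Begin at the reactant end of the path, before any bond has started to change. Take the step as drawn: `O=c1o[cH:3][cH:9][cH:6][cH:8]1.C[C:1](C)=[CH:2]Cl>>C[C:1]1(C)[C@@H:3]2OC(=O)[C@@H:8]([CH:6]=[CH:9]2)[C@H:2]1Cl`. The step drawn here, read from left to right, is a Diels-Alder reaction of a 2-pyrone with an alkene.

What are you looking at on the left? The pyrone, `O=c1[cH:8][cH:6][cH:9][cH:3]o1`, is a six-membered ring of five carbons and one oxygen, and one of those ring carbons carries a carbonyl oxygen. Now walk round the ring with me, starting at the ring oxygen. The ring oxygen is bonded to C3, C3 to C9, C9 to C6, C6 to C8, and C8 to the carbonyl carbon, which closes the circuit at the ring oxygen. Each of these four labelled carbons carries one hydrogen. So C3 stands next to the ring oxygen, and C8 stands next to the carbonyl carbon.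

And the partner? The alkene, `C[C:1](C)=[CH:2]Cl`, is smaller still. C1 carries two methyl groups, C2 carries one chlorine and one hydrogen, and the two carbons are joined by the double bond C2-C1.

Which bonds change? Two bonds form, and each joins a pyrone carbon to an alkene carbon: C8-C2 is one new bond, and C3-C1 is the other. So the end of the ring next to the carbonyl carbon meets the carbon with the chlorine, and the end next to the ring oxygen meets the carbon with the two methyl groups. No bond breaks outright. With the pyrone written in alternating double and single bonds, C9-C3 drops to a single bond, and so does C8-C6, while C6-C9 rises to a double bond. On the alkene side, C2-C1 drops to a single bond.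

What do you have at the right-hand end? The product, `C[C:1]1(C)[C@H:2](Cl)[C@@H:8]2[CH:6]=[CH:9][C@H:3]1OC2=O`, is a bicyclic lactone. C3 and C8 are its two bridgeheads, and three bridges run between them: the ring oxygen with the carbonyl carbon, C9 with C6, and C1 with C2. C2 still carries its chlorine and its hydrogen, and C1 still carries its two methyl groups.

Counted from the complex of the two partners, the energies are electronic, at B3LYP-D3(BJ)/def2-SVP in the gas phase; how far a bond has come is measured by the share made of its change in Wiberg bond order from end to end of the path. The barrier comes to 28.6 kcal/mol, the reaction energy to -13.5 kcal/mol. The saddle point in numbers: C8-C2 2.24 Å (bond order 0.37) and C3-C1 2.16 Å (bond order 0.40). On the mean the two forming bonds have come 41% of their way at the saddle point; the 181 steps of its class computed alike show a median of 40%, eight of ten between 37% and 43%: this step lies inside that span. Cut in two at their median reaction energy, -14.4 kcal/mol, these steps stand so: the more downhill half has its saddle points at a median of 40%, the other half at 41%: within a point of each other: in this class the two halves do not part; this step is of the less downhill half. Beside two other classes computed alike, from the most downhill on, each with its median reaction energy and the median of how far the bonds have come at its saddle points: a hydride shift from boron to carbon in the Lewis adduct of a borane and a carbonyl compound, 238 steps: -37.7 kcal/mol, 9%; this step's class, 181 steps: -14.4 kcal/mol, 40%; a 1,3-silyl shift of an allylsilane, 181 steps: +4.2 kcal/mol, 51%. In this step's class the bonds have come within 3 points of the class's median in eight of ten or more of the steps: so much to allow for on a next step of the class. This step's reaction energy is better taken from ωB97M-V/def2-TZVP, which on the same geometries gives -21.0 kcal/mol. At ωB97M-V/def2-TZVP the median reaction energy for this step's class would be about -21 kcal/mol in place of -14.4 kcal/mol.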